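`F[C:4]1=[CH:1][CH2:9][CH:10]=[CH:5][CH2:3]1>>F[c:4]1[cH:1][cH:9][cH:10][cH:5][cH:3]1.[H][H]`

`COC(OC)[C:4]1=[CH:1][CH2:9][CH:10]=[CH:5][CH2:3]1>>COC(OC)[c:4]1[cH:1][cH:9][cH:10][cH:5][cH:3]1.[H][H]`

The two reactions drawn here belong to one class: read from left to right, each is a loss of dihydrogen from a cyclohexa-1,4-diene to an arene. The single change between the two structures is the group on C4: a fluorine atom in the fluoro member, and in the dimethoxymethyl member a carbon bearing two methoxy groups and one hydrogen. The rest of the drawing is common to both. Each reactant is a six-membered carbon ring with double bonds at C1-C4 and C5-C10. C3 and C9 are its two methylene carbons, and they stand opposite each other in the ring: C3 lies between C4 and C5, C9 between C1 and C10. In both reactions C3-H3 breaks, H9-C9 breaks and H9-H3 forms, so two bonds to carbon are lost and one new bond joins the two hydrogen atoms. C9-C1, C9-C10, C4-C3 and C3-C5 gain double-bond character as the ring becomes an arene ring. The changed group stays on C4, which is bonded directly to C3, an atom that loses a bond, and lies two bonds from C9 by way of C1. The products are dihydrogen with fluorobenzene in the fluoro member, and dihydrogen with (dimethoxymethyl)benzene in the dimethoxymethyl member.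

At 1.0 kcal/mol or less a gap counts as too close to call; the level and the medium stay the same throughout: B3LYP-D3(BJ)/def2-SVP, in the gas phase; either member's barrier starts from the reactant at its lowest located minimum; both kinds of energy rest on the geometries computed at B3LYP-D3(BJ)/def2-SVP, and the harmonic frequencies are computed there too; the free energies are for 298.15 K, each molecule taken as an ideal gas at 1 atm. In electronic energy the barrier is 50.2 kcal/mol for the fluoro member and 46.5 kcal/mol for the dimethoxymethyl member; between the two lies a gap of 3.7 kcal/mol, the dimethoxymethyl member being the lower. In free energy the calculation gives 46.1 kcal/mol for the fluoro member and 42.5 kcal/mol for the dimethoxymethyl member; the dimethoxymethyl member's is the lower by 3.6 kcal/mol. The barriers move by -4.1 kcal/mol for the fluoro member and by -4.0 kcal/mol for the dimethoxymethyl member between electronic energy and free energy: the gap (the dimethoxymethyl member's barrier less the fluoro member's) goes from -3.7 kcal/mol to -3.6 kcal/mol and so moves by 0.1 kcal/mol. Across 107 counted pairs of 71 reactions in this class, 4.0 kcal/mol is the median size of a barrier's move and 0.2 kcal/mol that of a gap's; eight of ten gaps move by 0.7 kcal/mol or less; 45 of the pairs have a gap that is called in electronic energy: in free energy the order is kept in 43 of these, turned round in none and too close to call in 2; this pair is one of those counted. For a further pair of this class, the gap in free energy is estimated as the gap in electronic energy, plus or minus 0.7 kcal/mol in eight cases of ten; the barriers themselves move at least twice as far: 4.0 kcal/mol in the median against 0.2 kcal/mol; these numbers are on the change of the kind of energy alone, not on how true the harmonic treatment is. For this pair the gap's move is 0.1 kcal/mol: within the 0.7 kcal/mol of eight in ten; the pair's order holds: the dimethoxymethyl member has the lower barrier in electronic energy and in free energy.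

How often such an estimate holds was counted on some computed cases of the class; for further cases it may hold less often.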